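Which bonds change in this step, and what barrier does it carry? In `FC(F)(F)[C:5]([O:2][CH2:1][C:6](F)=[CH2:3])=[NH:7]>>FC(F)(F)[C:5](=[O:2])[NH:7][CH2:3][C:6](F)=[CH2:1]`, a trifluoromethyl group sits on C5, the carbon that bears both O2 and N7, and a fluorine sits on C6, the middle carbon of the chain C1, C6, C3. As drawn, from left to right, this step is a [3,3]-sigmatropic rearrangement of an allylic imidate to an amide (the Overman type). The reactant is an imidate: C5 carries a single bond to O2 and a double bond to N7, and N7 bears one hydrogen. O2 is joined to the methylene carbon C1, C1 is joined to C6, and C6 carries a double bond to the methylene end C3. In the step, the new bond N7-C3 forms and O2-C1 breaks. C5-O2 rises to a double bond and N7-C5 drops to a single bond. C1-C6 rises to a double bond and C6-C3 drops to a single bond. The product is an amide in which N7 carries the chain through C3 and C1 is the methylene end. All barriers rest on electronic energies from B3LYP-D3(BJ)/def2-SVP; the structures are the gas-phase ones throughout, and a solvent model is laid on them in single-point calculations; each barrier stands above the reactant at its lowest located minimum. The path computed for this step runs through the chair saddle point. This step's barrier stands at 35.6 kcal/mol in the gas phase and at 32.1 kcal/mol in a conductor-like polarizable continuum model of acetonitrile, and the shift is -3.5 kcal/mol. With 395 steps of this class counted, the barrier shifts by a median of -1.9 kcal/mol, in eight of ten steps by -3.3 kcal/mol to -0.4 kcal/mol; this step, itself counted, lies below that span. If a further step of this class is in question, the estimate of the barrier in the conductor-like model of acetonitrile is the value in the gas phase less 1.9 kcal/mol; the margin on that is 1.5 kcal/mol (so far does the span reach from its median); no error of a continuum model is in that margin, only the spread of the shift; with 1.5 kcal/mol of margin on 1.9 kcal/mol, eight cases of ten share the sign of the shift, while its size runs from -3.3 kcal/mol to -0.4 kcal/mol. On the present step 35.6 kcal/mol less 1.9 kcal/mol comes out at 33.7 kcal/mol; the calculation in the conductor-like model of acetonitrile gives 32.1 kcal/mol; the gap, 1.6 kcal/mol, lies outside the margin; without the 1.9 kcal/mol of the rule the gap is 3.5 kcal/mol.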